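The question: how high is the barrier of the step `C(c1ccccc1)CCCCC(c1o[c:2]2c(n1)cc[c:4]([N+]([O-])=O)[cH:9]2)=O.[CH3:5]>>[O-][N+]([C:4]1=CC=C2N=C(C(=O)CCCCCc3ccccc3)O[C:2]2[C@@H:9]1[CH3:5])=O`, and how long is C9-C5 at its transition state?

The forecaster's first thought was that C9 would turn tetrahedral in the product. It pictured a ring radical with the spin shared among C2, C4 and the ring carbon para to C9.

The drawing shows an addition of a small carbon radical to a ring carbon of a six-membered aromatic ring.

The forecaster judged this position to be favourable. It reasoned that spin reaching C4 could spread into the nitro group. It expected spin on C2 to gain some help from the adjacent oxygen. The forecaster judged the ring to be electron-poor, and it reasoned that polar effects should assist the attack of a mildly nucleophilic methyl radical. The forecaster assumed that the remote phenylalkyl ketone chain would add a small electronic pull and nothing beyond it. It reasoned that these effects would reduce the enthalpic barrier of methyl addition to plain benzene. The forecaster argued that joining two molecules would lose much translational and rotational entropy. It expected that cost to come on top of the enthalpic barrier in a free energy barrier.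

For the transition state, the forecaster expected an exothermic step in enthalpy. It inferred that the transition state should be early. It expected the forming bond to remain long, and it pictured the methyl group as nearly planar. The forecaster thought that the activated ring might stretch the separation usual for radical additions to arenes slightly.

Now the answer from the calculation. For the energies, the zero is the separate molecules, in gas-phase free energy (low modes after Grimme, 1 atm and 298 K). OrbMol v2 (a neural network potential) yielded the energies and structures.

The step has a barrier that comes to 15.9 kcal/mol; the blind forecast of 15.5 kcal/mol for the barrier was 0.4 kcal/mol too low. The step as a whole comes with a reaction energy of -10.9 kcal/mol between the separate, relaxed molecules of both sides. The barrier rests on one initial conformer.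

The geometry is the second part of the answer. In the ring, C9 is bonded to C2 and to C4. The bond to C2 shows C9-C2 at 1.38 Å at the reactant end of the path, a C9-C2 distance of 1.40 Å at the saddle point and a C9-C2 distance of 1.48 Å in the path's last minimum. The bond to C4 shows C4-C9 measuring 1.38 Å at the path's reactant end, a C4-C9 distance of 1.40 Å at the saddle point and a C4-C9 distance of 1.50 Å at the path's end. The new bond has C9-C5 of length 1.55 Å at the end of the path. The calculation places the two carbons at a C9-C5 distance of 2.27 Å at the saddle point; the forecast of 2.31 Å for C9-C5 ended up 0.04 Å too long. The potential stands in for ωB97M-V in def2-TZVPD. A shift fitted to DFT on related steps raised the energy of the separated reactants by four tenths of a kcal/mol.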